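`CS(=O)(=O)[N:9]=[N+:5]=[N-:6].CO/[CH:2]=[CH:4]/C`

Notes to self, worked through from the drawing. N9 carries the methylsulfonyl group and is bonded to N5, and N5 is bonded to the terminal N6; as drawn, N5 has a formal positive charge and N6 a formal negative one. On the other molecule, C2 carries the methoxy group and C4 the methyl group, with the double bond C2-C4 between them, drawn trans. The whole step: `CS(=O)(=O)[N:9]=[N+:5]=[N-:6].CO/[CH:2]=[CH:4]/C>>CO[C@@H:2]1[N:9](S(C)(=O)=O)[N:5]=[N:6][C@H:4]1C`.

In the product the two molecules have become one five-membered ring. Going round it, C2 is bonded to N9, N9 to N5, N5 to N6, N6 to C4 and C4 back to C2. Two new bonds form, N9-C2 and N6-C4. The methoxy carbon C2 is the one that ends up on the sulfonyl-bearing N9, and the methyl carbon C4 is the one that ends up on the terminal N6. C2-C4 drops to a single bond, and N9-N5 drops to a single bond. N5 and N6 are joined by a double bond in the product, and neither carries a formal charge there. C2 and C4 are both stereocentres as drawn in the product.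

The step drawn here, read from left to right, is a 1,3-dipolar cycloaddition of an azide to an alkene.

Two conventions for everything below. Here the level is B3LYP-D3(BJ)/def2-SVP in the gas phase, energies are told in electronic energy and a barrier is measured from the complex of the two partners, save where something else is named. The bond orders are of Wiberg's kind, in the IAO basis.

Where on the path does the transition state lie? The transition state is reached at 34% of the stretch of the path in which the bonds change. How high does that transition state stand? The calculation gives a barrier that comes to 15.8 kcal/mol above the complex of the two partners, in electronic energy at B3LYP-D3(BJ)/def2-SVP in the gas phase. Beside it stands a barrier that comes to 19.5 kcal/mol above the complex of the two partners, in electronic energy at ωB97M-V/def2-TZVP//B3LYP-D3(BJ)/def2-SVP in the gas phase.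

The atoms to look at are N9, C2, N6 and C4: at 34% of the stretch of the path in which the bonds change, the electronic energy at B3LYP-D3(BJ)/def2-SVP in the gas phase is 15.8 kcal/mol above the complex of the two partners, with N9-C2 at 2.41 Å (bond order 0.17), N6-C4 at 2.05 Å (0.40). Which of N9-C2 and N6-C4 has come further at that point? At the transition state, N9-C2 is less advanced than N6-C4. And averaged over N9-C2 and N6-C4, how far along is the transition state in bond order? The two forming bonds have made 29% of their change in bond order at the transition state, on average: by that measure (under 40% early, over 60% late) it is early; where it lies on the way, in per cent of the stretch, is another measure.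

Do N9-C2 and N6-C4 change together or one after the other? Along the path N6-C4 changes before N9-C2. The path has a single stage. By what point has each of N9-C2 and N6-C4 made half of its change? N6-C4 has made half of its change by 40% of the stretch of the path in which the bonds change, and N9-C2 has made half of its change by 68% of that stretch.

Now N9-C2 and N6-C4 once more: at 73% of the stretch of the path in which the bonds change, the electronic energy at B3LYP-D3(BJ)/def2-SVP in the gas phase is 4.1 kcal/mol above the complex of the two partners, with N9-C2 at 1.98 Å (bond order 0.53), N6-C4 at 1.53 Å (0.91).

The point at 73% of that stretch is not the path's end: its energy stands 26.0 kcal/mol above the minimum at the product end of the path. In the calculation the step has a reaction energy that comes to -21.9 kcal/mol between the minima at the two ends of the path, in electronic energy at B3LYP-D3(BJ)/def2-SVP in the gas phase.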